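The 2-methoxyphenyl member: `COc1ccccc1[B@@H-:6](C)[N+:8](C)=[CH2:2]>>COc1ccccc1[B:6](C)[N:8](C)[CH3:2]`

The 1,3-dioxolan-2-yl member: `C[B@@H-:6](C1OCCO1)[N+:8](C)=[CH2:2]>>C[B:6](C1OCCO1)[N:8](C)[CH3:2]`

The pair shown is made of two reactions of a single class: from left to right as drawn, a hydride shift from boron to carbon in the Lewis adduct of a borane and an imine each time.

The 2-methoxyphenyl member and the 1,3-dioxolan-2-yl member are built on one core: B6 carries a methyl group and the hydrogen H6, and it is bonded to N8, which carries a methyl group of its own and a methylene end, C2, joined to it by a double bond. On the left-hand side of each reaction, the adduct is drawn with a negative charge on B6 and a positive charge on N8. On the right-hand side stands a neutral molecule, with no formal charge on either atom. In both members, H6-C2 is the new bond on the right-hand side, and C2 has become a methyl group. B6-H6 is gone, and C2-N8 drops to a single bond. The one group that differs stands directly on B6, an atom whose bonds change, on both sides of the reaction. The 2-methoxyphenyl group is a benzene ring joined through one ring carbon, with the methoxy group on the neighbouring ring carbon. The 1,3-dioxolan-2-yl group is a five-membered ring with two oxygens, joined through the carbon between them.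

The same structures, those optimised at B3LYP-D3(BJ)/def2-SVP, are used at both levels; only the level changes; the reaction energies stay electronic and in the gas phase; two reaction energies within 1.0 kcal/mol of each other are too close to call; otherwise the more negative one is named as the lower; one definition serves both members: right-hand side less left-hand side, taken between the reactant and the product, each at its lowest located minimum.

Taken at B3LYP-D3(BJ)/def2-SVP, the reaction energy is -32.6 kcal/mol in the 2-methoxyphenyl member's case and -26.7 kcal/mol in the 1,3-dioxolan-2-yl member's, so that the 2-methoxyphenyl member lies 5.9 kcal/mol lower.

For the reaction energy at ωB97M-V/def2-TZVP the calculation returns -31.7 kcal/mol for the 2-methoxyphenyl member and -26.7 kcal/mol for the 1,3-dioxolan-2-yl member; the 2-methoxyphenyl member's reaction energy is the lower of the two, by 5.0 kcal/mol.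

On paper, the 1,3-dioxolan-2-yl member's reaction forwards and the 2-methoxyphenyl member's backwards add up to an exchange, whose energy is the 1,3-dioxolan-2-yl member's reaction energy less the 2-methoxyphenyl member's.

As the level changes, the 2-methoxyphenyl member's reaction energy shifts by +0.9 kcal/mol, the 1,3-dioxolan-2-yl member's by 0.0 kcal/mol: the difference goes from +5.9 kcal/mol to +5.0 kcal/mol, a change of 0.9 kcal/mol.

For 115 pairs from 80 reactions of the class, this change of level shifts a reaction energy by 0.3 kcal/mol and the difference within a pair by 0.3 kcal/mol, median sizes; in eight pairs out of ten the difference changes by at most 0.6 kcal/mol; of 79 pairs with a lower member at B3LYP-D3(BJ)/def2-SVP, that member is still the lower at ωB97M-V/def2-TZVP in 74, the other one in none, and the call is too close in 5; that count includes this pair.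

If the pair is a new one of this class, the difference at B3LYP-D3(BJ)/def2-SVP serves as the estimate at ωB97M-V/def2-TZVP, to within 0.6 kcal/mol eight times out of ten; the ranking is kept in 74 of 79 ranked pairs; single reaction energies are shifted no more than differences in this class: 0.3 kcal/mol against 0.3 kcal/mol in the median; what is measured is the change of level, not the error of either level.

Carried over unchanged, this pair's difference would be off by 0.9 kcal/mol, outside the 0.6 kcal/mol allowed; and the 2-methoxyphenyl member keeps the lower reaction energy from B3LYP-D3(BJ)/def2-SVP to ωB97M-V/def2-TZVP.

How often such an estimate holds was counted on some computed cases of the class; for further cases it may hold less often.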